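`CC(C)/[CH:5]=[S+:9]/[O-:4].CN(C)C(=O)[CH:8]=[CH2:6]>>CC(C)[C@H:5]1[S:9][O:4][C@H:8](C(=O)N(C)C)[CH2:6]1`

`CC(C)/[CH:5]=[S+:9]/[O-:4].c1cc([CH:8]=[CH2:6])co1>>CC(C)[C@H:5]1[S:9][O:4][C@H:8](c2ccoc2)[CH2:6]1`

The pair shown is made of two reactions of a single class: from left to right as drawn, a 1,3-dipolar cycloaddition of a sulfine (a thiocarbonyl oxide) to an alkene each time.

Both reactions start from the same sulfine, with an isopropyl group on C5, a double bond from C5 to S9, a formal plus on S9 and a formal minus on O4. Both use an alkene whose methylene end is C6 and whose other end, C8, carries one group. The left-hand side of each reaction is two separate molecules, and the right-hand side is one molecule. That molecule holds a ring of five atoms, running C5, S9, O4, C8, C6 and back to C5. Two bonds appear on the right-hand side: C5-C6 and O4-C8 form. C5-S9 drops to a single bond, C6-C8 drops to a single bond, and the formal charges on S9 and O4 are gone. The one group that is changed is the group on C8. In the dimethylcarbamoyl member it is a dimethylcarbamoyl group, bound to C8 through its carbonyl carbon. In the 3-furyl member it is a furan ring, bound to C8 through one of its ring carbons. On the left-hand side C8 is an alkene carbon; on the right-hand side it stands in the new ring, bonded to O4 and C6. On both sides the group sits directly on an atom whose bonds change.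

Right-hand side less left-hand side, taken between the separate, relaxed molecules of the two sides: that is either member's reaction energy; which member has the lower, that is the more negative, reaction energy is said only for differences above 1.0 kcal/mol; the reaction energies compared are electronic ones, for the gas phase; structures are not part of the comparison: reactants and products are those optimised at B3LYP-D3(BJ)/def2-SVP for both levels. For the reaction energy at B3LYP-D3(BJ)/def2-SVP the calculation returns -47.5 kcal/mol for the dimethylcarbamoyl member and -42.0 kcal/mol for the 3-furyl member: the dimethylcarbamoyl member is lower in reaction energy by 5.5 kcal/mol. At ωB97M-V/def2-TZVP, -38.2 kcal/mol is computed as the reaction energy of the dimethylcarbamoyl member, -33.6 kcal/mol as that of the 3-furyl member: the dimethylcarbamoyl member is lower in reaction energy by 4.6 kcal/mol. The difference, the 3-furyl member's reaction energy less the dimethylcarbamoyl member's, is what a formal exchange would cost or give: the 3-furyl member's reaction forwards together with the dimethylcarbamoyl member's backwards. As the level changes, the dimethylcarbamoyl member's reaction energy shifts by +9.3 kcal/mol, the 3-furyl member's by +8.4 kcal/mol; that takes the difference from +5.5 kcal/mol to +4.6 kcal/mol: a change of 0.9 kcal/mol. From 376 reactions of this class 480 pairs were formed and counted: a pair's difference changes by a median of 0.8 kcal/mol, against 8.2 kcal/mol for a reaction energy alone, both as sizes; in eight pairs out of ten the change is 1.7 kcal/mol or less; 374 pairs can be ranked at B3LYP-D3(BJ)/def2-SVP, and at ωB97M-V/def2-TZVP the ranking is unchanged in 318, reversed in 3 and lost, as too close, in 53; this pair is part of that count. On a further pair from this class, estimate the difference at ωB97M-V/def2-TZVP by the one at B3LYP-D3(BJ)/def2-SVP; eight times out of ten the two lie within 1.7 kcal/mol; the ranking is kept in 318 of 374 ranked pairs; one reaction energy alone shifts by 8.2 kcal/mol in the median, at least double the 0.8 kcal/mol of a difference; what is measured is the change of level, not the error of either level. For this pair the rule is off by 0.9 kcal/mol, a miss within the 1.7 kcal/mol that covers eight pairs in ten; at B3LYP-D3(BJ)/def2-SVP as at ωB97M-V/def2-TZVP, the lower reaction energy belongs to the dimethylcarbamoyl member.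

How often such an estimate holds was counted on some computed cases of the class; for further cases it may hold less often.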